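Which bonds have to be made and broken in `C[C:9](=[CH2:1])[CH-:7][N+:3](c1cccc(C#N)c1)=[CH2:4]>>C[C:9]1=[CH:7][N:3](c2cccc(C#N)c2)[CH2:4][CH2:1]1`? The step drawn here, read from left to right, is a 1,5-electrocyclisation of a C-vinyl azomethine ylide.

One bond forms, C4-C1, between the two methylene ends of the chain, and none breaks.

What stands at the reacting atoms? In the reactant, C1 is double-bonded to C9 and C4 is double-bonded to N3. C9 bears a methyl group and is joined to C7. C7 carries one hydrogen and the formal negative charge. N3 carries the formal positive charge and a phenyl ring with a cyano group meta to N3.

How do the other bonds answer the new one? N3-C4 drops to a single bond, C9-C1 drops to a single bond, and C7-C9 rises to a double bond.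

What is new in the product, `C[C:9]1=[CH:7][N:3](c2cccc(C#N)c2)[CH2:4][CH2:1]1`? It is a neutral five-membered ring of C1, C4, N3, C7 and C9, with C1 and C4 as its two methylene groups, and the formal charges on C7 and N3 are gone.

Electronic energies in the gas phase, barriers from the reactant at its lowest located minimum; both levels on geometries from B3LYP-D3(BJ)/def2-SVP. -0.9 kcal/mol: by so much this step's barrier moves from M06-2X/def2-TZVP, 8.8 kcal/mol, to ωB97M-V/def2-TZVP, 7.9 kcal/mol. Eight of ten of the 102 steps of its class computed alike show a move between -2.4 kcal/mol and -1.2 kcal/mol, with a median of -1.6 kcal/mol: this step lies over the upper end of that span. The barrier at ωB97M-V/def2-TZVP of a next step computed alike is estimated by its barrier at M06-2X/def2-TZVP with the class's median added, give or take 0.8 kcal/mol: eight of ten or more of the counted steps lay inside. With nothing added this step's barriers at M06-2X/def2-TZVP and at ωB97M-V/def2-TZVP lie 0.9 kcal/mol apart; with the median added the sum reads 7.2 kcal/mol and misses by 0.7 kcal/mol: within the allowance; the allowance is the greater distance from the median to an end of the span, so a step past the end nearer the median may still lie within it. The 102 steps counted include this step.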